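Take the bonds that have to be made and broken in `C/[CH:3]=[N+:8](/C)[O-:4].C[C:9](C)=[CH:7]OC(F)(F)F>>C[C@@H:3]1[N:8](C)[O:4][C@H:7](OC(F)(F)F)[C:9]1(C)C`, and call them by their labels. Two bonds form, C3-C9 and O4-C7. C3-N8 drops to a single bond, and so does C9-C7. What has to break outright? As drawn, nothing: every atom keeps its old neighbours. Now follow the atoms round the product: C3, N8, O4, C7, C9 and back to C3, a ring of five atoms. You can also read off what each atom carries. C3 has a methyl group and a hydrogen, and N8 has a methyl group. C9 has two methyl groups, and C7 has a hydrogen and the trifluoromethoxy group.

As drawn, from left to right, this step is a 1,3-dipolar cycloaddition of a nitrone to an alkene.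

At the saddle point the reacting atoms form a ring of five atoms, and the shape is exo. That saddle point and the minima on both sides were optimised at B3LYP-D3(BJ)/def2-SVP in gas phase, and every other level you meet here is a single point on those geometries. What is open? How high is the barrier at each level, what is the reaction energy at each, and by how much does each barrier differ from the one at the geometry's own level?

Here the level is B3LYP-D3(BJ)/def2-SVP in the gas phase, energies are told in electronic energy and a barrier is measured from the separated molecules, save where something else is named. Begin with the geometry's own level. The calculation gives a 13.4 kcal/mol barrier above the separated molecules, in electronic energy at B3LYP-D3(BJ)/def2-SVP in the gas phase. Now take one basis set after another. The first single point yields a 13.8 kcal/mol barrier above the separated molecules, in electronic energy at B3LYP-D3(BJ)/6-31G(d)//B3LYP-D3(BJ)/def2-SVP in the gas phase. The second comes to a 20.8 kcal/mol barrier above the separated molecules, in electronic energy at B3LYP-D3(BJ)/def2-TZVP//B3LYP-D3(BJ)/def2-SVP in the gas phase. Then turn from one functional name to the next. Here you find a 14.9 kcal/mol barrier above the separated molecules, in electronic energy at M06-2X/6-31G(d)//B3LYP-D3(BJ)/def2-SVP in the gas phase. The last single point yields a 12.8 kcal/mol barrier above the separated molecules, in electronic energy at PBE0-D3(BJ)/def2-SVP//B3LYP-D3(BJ)/def2-SVP in the gas phase.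

Now the reaction energies, in the same order of levels. You begin with a -31.4 kcal/mol reaction energy between the separate, relaxed molecules of the two sides, in electronic energy at B3LYP-D3(BJ)/def2-SVP in the gas phase. Next comes a -32.3 kcal/mol reaction energy between the separate, relaxed molecules of the two sides, in electronic energy at B3LYP-D3(BJ)/6-31G(d)//B3LYP-D3(BJ)/def2-SVP in the gas phase. The following entry is a -23.5 kcal/mol reaction energy between the separate, relaxed molecules of the two sides, in electronic energy at B3LYP-D3(BJ)/def2-TZVP//B3LYP-D3(BJ)/def2-SVP in the gas phase. After that stands a -41.7 kcal/mol reaction energy between the separate, relaxed molecules of the two sides, in electronic energy at M06-2X/6-31G(d)//B3LYP-D3(BJ)/def2-SVP in the gas phase. The series closes with a -38.0 kcal/mol reaction energy between the separate, relaxed molecules of the two sides, in electronic energy at PBE0-D3(BJ)/def2-SVP//B3LYP-D3(BJ)/def2-SVP in the gas phase.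

Only now do you set each barrier beside the reference, again in the same order. Take the first single point: with B3LYP-D3(BJ)/def2-SVP as the reference, B3LYP-D3(BJ)/6-31G(d)//B3LYP-D3(BJ)/def2-SVP moves the barrier, counted from the separated molecules, by no more than 0.4 kcal/mol, in electronic energy in the gas phase: the two values count as about the same. Next in line, with B3LYP-D3(BJ)/def2-SVP as the reference, B3LYP-D3(BJ)/def2-TZVP//B3LYP-D3(BJ)/def2-SVP gives a barrier, counted from the separated molecules, that is 7.4 kcal/mol higher, in electronic energy in the gas phase. Turning to the other functional names, with B3LYP-D3(BJ)/def2-SVP as the reference, M06-2X/6-31G(d)//B3LYP-D3(BJ)/def2-SVP gives a barrier, counted from the separated molecules, that is 1.5 kcal/mol higher, in electronic energy in the gas phase. And for the last of the four, with B3LYP-D3(BJ)/def2-SVP as the reference, PBE0-D3(BJ)/def2-SVP//B3LYP-D3(BJ)/def2-SVP moves the barrier, counted from the separated molecules, by no more than 0.6 kcal/mol, in electronic energy in the gas phase: the two values count as about the same. Outside that comparison, ωB97M-V/def2-TZVP, which benchmarks usually find more accurate, gives this step a barrier of 20.1 kcal/mol and a reaction energy of -36.2 kcal/mol on the same geometries.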